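The forecaster saw the two structures, the bonds that change, the level and the medium; it saw no number of the calculation.

The reaction as drawn is `CC(=O)Oc1cccc([C:5]#[N+:7][S-:4])c1.C[CH:1]=[CH2:8]>>CC(=O)Oc1cccc([C:5]2=[N:7][S:4][CH2:8][C@@H:1]2C)c1`. As drawn, from left to right, this step is a 1,3-dipolar cycloaddition of a nitrile sulfide to an alkene. Partner A is `CC(=O)Oc1cccc([C:5]#[N+:7][S-:4])c1`, which bears S4, C5 and N7, and partner B is `[CH2:8]=[CH:1]C`, which bears C1 and C8.

What can be read off the drawing? In partner A the aryl ring carries an ester group and, in the position meta to it, the carbon C5. That carbon is triply bonded to N7, and N7 is bonded to S4. In partner B the methyl group stands on C1, and C8 is the methylene end. The new bonds C5-C1 and S4-C8 form, C1-C8 drops to a single bond and C5-N7 drops to a double bond. The product is drawn with a five-membered ring. That ring runs through C5, N7, S4, C8 and C1 and back to C5, with the aryl ring still on C5 and the methyl group still on C1.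

How high should the barrier be? The forecaster reasoned that a nitrile sulfide should be a reactive dipole. It expected a small frontier gap to a simple alkene to keep the electronic part of the barrier low. The forecaster judged the ester group too weakly withdrawing to change the dipole much. It argued that a bimolecular step should pay a large entropy penalty in free energy on top of the electronic part. From these points the forecaster inferred one figure for the barrier in free energy.

What should the transition state look like? The forecaster pictured a compact partial bond at C5-C1. It expected sulfur's large radius to stretch the partial bond at S4-C8. It reasoned that two new sigma bonds and the relief of a high-energy dipole should release a great deal of energy, so the saddle point should come early on the path.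

How long are the two partial bonds in the calculation? The optimised saddle point has a C5-C1 distance of 2.28 Å at the transition state. The forecast of 2.25 Å for C5-C1 is 0.03 Å shorter than the calculated value and counts as a hit. At the sulfur end, the same structure has an S4-C8 distance of 2.72 Å. The forecast of 2.55 Å for S4-C8 is 0.17 Å shorter than the calculated value. For scale, the path ends with a C5-C1 distance of 1.53 Å at the product end of the path and an S4-C8 distance of 1.85 Å.

How far have the bonds come at the saddle point? Here the charges are IAO charges and the bond orders are of Wiberg's kind, in the IAO basis, at B3LYP-D3(BJ)/def2-SVP. The new bonds appear as C5-C1 with a bond order of 0.28 at the transition state and S4-C8 with a bond order of 0.26. The two old multiple bonds stand as C5-N7 with a bond order of 2.11 and C1-C8 with a bond order of 1.66. The two forming bonds have made 28% of their change in bond order on average. The calculation also assigns a synchronicity of 0.97 at the transition state. Along the path the bonds change in one stage. As to where the saddle point lies on the path, the blind forecast that the transition state would be early holds: the saddle point is early.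

What does it cost to bring the partners to that geometry? Energies enter at this point, and barriers are counted from the separated molecules; unless something else is named they are given in free energy (harmonic, 1 M), in the gas phase, at ωB97M-V/def2-TZVP//B3LYP-D3(BJ)/def2-SVP. The electronic distortion energy of partner B at B3LYP-D3(BJ)/def2-SVP in the gas phase, 5.9 kcal/mol, is smaller than that of partner A, 15.7 kcal/mol. The 15.7 kcal/mol of electronic energy to distort partner A, the 5.9 kcal/mol of electronic energy to distort partner B and the electronic interaction energy of -16.2 kcal/mol between them add up to the barrier of 5.4 kcal/mol in electronic energy above the separated molecules at B3LYP-D3(BJ)/def2-SVP in the gas phase.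

Which frontier pairing lies closer? Partner A has the HOMO of partner A at -5.7 eV at B3LYP-D3(BJ)/def2-SVP and the LUMO of partner A at -2.0 eV at B3LYP-D3(BJ)/def2-SVP. Partner B has the HOMO of partner B at -7.0 eV at B3LYP-D3(BJ)/def2-SVP and the LUMO of partner B at 0.4 eV at B3LYP-D3(BJ)/def2-SVP. The gap from the HOMO of partner B to the LUMO of partner A at B3LYP-D3(BJ)/def2-SVP, 5.0 eV, is smaller than the gap from the HOMO of partner A to the LUMO of partner B at B3LYP-D3(BJ)/def2-SVP, 6.2 eV.

Does a continuum medium alter the electronic climb? Going from the gas phase to the SMD (solvation model based on density) continuum model of acetonitrile at B3LYP-D3(BJ)/def2-SVP, in electronic energy, raises the barrier, counted from the separated molecules, by 2.1 kcal/mol. Going from the gas phase to a conductor-like polarizable continuum model of toluene at B3LYP-D3(BJ)/def2-SVP, in electronic energy, moves the barrier, counted from the separated molecules, by 0.9 kcal/mol, which counts as about the same.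

How high is the barrier in free energy, then? The step as a whole carries a -37.7 kcal/mol reaction energy in free energy (harmonic, 1 M) between the separate, relaxed molecules of the two sides at ωB97M-V/def2-TZVP//B3LYP-D3(BJ)/def2-SVP in the gas phase. For the climb itself, on the geometries optimised at B3LYP-D3(BJ)/def2-SVP, the saddle point's and those of the minima on both sides, the barrier in free energy (harmonic, 1 M) above the separated molecules in the gas phase comes to 17.1 kcal/mol at B3LYP-D3(BJ)/def2-SVP, 18.9 kcal/mol at B3LYP-D3(BJ)/def2-TZVP, 17.8 kcal/mol at PBE0-D3(BJ)/def2-TZVP, 20.5 kcal/mol at ωB97X-D/def2-SVP and 20.6 kcal/mol at ωB97M-V/def2-TZVP. The blind forecast of 25.0 kcal/mol for the barrier in free energy (harmonic, 1 M) above the separated molecules at ωB97M-V/def2-TZVP//B3LYP-D3(BJ)/def2-SVP in the gas phase lies 4.4 kcal/mol over the calculated value.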